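In `CC[C:1](C=O)=[CH2:7]`, C1 carries an ethyl group and an aldehyde group, and its double-bond partner C7 carries two hydrogens. In `[CH:8]#[N+:9][S-:2]`, C8 carries one hydrogen and is triply bonded to N9, which holds the formal positive charge, and S2 on N9 holds the formal negative charge.

Which bonds change when these two molecules meet? The step as drawn is `[CH:8]#[N+:9][S-:2].CC[C:1](C=O)=[CH2:7]>>CC[C@@:1]1(C=O)[S:2][N:9]=[CH:8][CH2:7]1`. As drawn, from left to right, this step is a 1,3-dipolar cycloaddition of a nitrile sulfide to an alkene. C8-C7 and S2-C1 are the two new bonds, so a five-membered ring closes over C1, S2, N9, C8 and C7. C7-C1 drops to a single bond. C8-N9 is drawn triple on the left and double on the right.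

Where does the geometry come from? The saddle point, with the aldehyde C=O s-cis to the reacting C7-C1 double bond, and the minima on both sides were optimised at B3LYP-D3(BJ)/def2-SVP in gas phase. Every other level here is a single point on those geometries.

What does a change of level do to the barrier? Unless something else is named, an energy here is an electronic energy at B3LYP-D3(BJ)/def2-SVP in the gas phase, and a barrier is counted from the separated molecules. The first level to try brings in another functional and another basis set. Set against B3LYP-D3(BJ)/def2-SVP, M06-2X/6-31G(d)//B3LYP-D3(BJ)/def2-SVP raises the barrier, counted from the separated molecules, by 4.7 kcal/mol, both in electronic energy in the gas phase. The next level keeps the basis set of the geometry's own level and changes its functional. Set against B3LYP-D3(BJ)/def2-SVP, ωB97X-D/def2-SVP//B3LYP-D3(BJ)/def2-SVP raises the barrier, counted from the separated molecules, by 4.3 kcal/mol, both in electronic energy in the gas phase. The remaining level keeps the functional of that one and changes its basis set. Set against B3LYP-D3(BJ)/def2-SVP, ωB97X-D/6-311+G(d,p)//B3LYP-D3(BJ)/def2-SVP raises the barrier, counted from the separated molecules, by 5.8 kcal/mol, both in electronic energy in the gas phase.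

How high, then, is the barrier at each level? The geometry's own level comes first, and the saddle point there carries a barrier in electronic energy above the separated molecules at B3LYP-D3(BJ)/def2-SVP in the gas phase that comes to 2.2 kcal/mol. Taking the levels in the same order, the calculation now has a barrier in electronic energy above the separated molecules at M06-2X/6-31G(d)//B3LYP-D3(BJ)/def2-SVP in the gas phase that comes to 6.9 kcal/mol. The next single point on this saddle point yields a barrier in electronic energy above the separated molecules at ωB97X-D/def2-SVP//B3LYP-D3(BJ)/def2-SVP in the gas phase that comes to 6.5 kcal/mol. The remaining one yields a barrier in electronic energy above the separated molecules at ωB97X-D/6-311+G(d,p)//B3LYP-D3(BJ)/def2-SVP in the gas phase that comes to 8.0 kcal/mol.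

What lies between the two ends of the step? The reactants and the ring product are separated by a reaction energy of -44.1 kcal/mol in electronic energy between the separate, relaxed molecules of the two sides at B3LYP-D3(BJ)/def2-SVP in the gas phase. The single points, in the same order, begin with a reaction energy of -49.1 kcal/mol in electronic energy between the separate, relaxed molecules of the two sides at M06-2X/6-31G(d)//B3LYP-D3(BJ)/def2-SVP in the gas phase. Next stands a reaction energy of -50.2 kcal/mol in electronic energy between the separate, relaxed molecules of the two sides at ωB97X-D/def2-SVP//B3LYP-D3(BJ)/def2-SVP in the gas phase. The remaining level closes the series with a reaction energy of -48.1 kcal/mol in electronic energy between the separate, relaxed molecules of the two sides at ωB97X-D/6-311+G(d,p)//B3LYP-D3(BJ)/def2-SVP in the gas phase.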